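I start with what is drawn: `C[Se@@:2](=[O:3])[C:1](C)(C)[CH2:9]c1ccco1`. Se2 carries a methyl group and O3. Se2 is also bonded to C1. C1 is a quaternary carbon: it bears two methyl groups and C9, and it has no hydrogen of its own. C9 is a methylene carbon, and the furan ring is bonded directly to it. O3 is bonded only to Se2, and it must pick up a hydrogen. I see two kinds of carbon next to C1 that can give one up. That is the fork.

I take the methylene hydrogen now. The step as drawn is `C[Se@@:2](=[O:3])[C:1](C)(C)[CH2:9]c1ccco1>>C[Se:2][OH:3].C[C:1](C)=[CH:9]c1ccco1`. H9-O3 forms. H9-C9 breaks. C1-Se2 breaks. C9-C1 gains double-bond character, and Se2-O3 drops from a double to a single bond.

The other branch draws on a methyl group of C1. Here the same molecule is numbered `C[Se@@:2](=[O:3])[C:1](C)(Cc1ccco1)[CH3:4]`. The methyl carbon is C4, and its hydrogen is H4. The step is `C[Se@@:2](=[O:3])[C:1](C)(Cc1ccco1)[CH3:4]>>C[Se:2][OH:3].C[C:1](Cc1ccco1)=[CH2:4]`. H4-O3 forms. H4-C4 breaks. C1-Se2 breaks here too. C4-C1 gains double-bond character, and Se2-O3 again drops from a double to a single bond.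

The selenium fragment comes out the same on both branches: `C[Se]O`. The alkenes are what differ. The methylene hydrogen path leaves `CC(C)=Cc1ccco1`, with the furan ring on the double bond. The methyl hydrogen path leaves `C=C(C)Cc1ccco1`, with a methylene carbon between the double bond and the ring. The furan ring has no bond that changes on either branch.

Before any number, I set down how a forecaster read these drawings. The forecaster reasoned that the hydrogen would move to O3 with protonic character. It reasoned that the carbon giving up the hydrogen would take on partial negative charge. The forecaster expected the furan ring on C9 to delocalize that charge. It expected the ring to conjugate with the forming alkene as well. The furyl group should pay an eclipsing cost against a methyl on C1. The forecaster judged that the electronic help would outweigh that cost. The forecaster expected that the methylene hydrogen path would have the lower barrier. The forecaster judged how wide the gap would be.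

Energies now. Energies are given in electronic energy at ωB97M-V/def2-TZVP//B3LYP-D3(BJ)/def2-SVP in the gas phase and a barrier is counted from the reactant at its lowest located minimum, unless something else is named. The blind forecast that the methylene hydrogen path would have the lower barrier holds: the barrier in electronic energy above the reactant at its lowest located minimum at ωB97M-V/def2-TZVP//B3LYP-D3(BJ)/def2-SVP in the gas phase on the methylene hydrogen path, 23.3 kcal/mol, is lower than that on the methyl hydrogen path, 26.7 kcal/mol. As to the width of the gap, the blind forecast of 2.5 kcal/mol for the gap by which the methylene hydrogen path would lie below the other, both barriers taken in electronic energy above the reactant at its lowest located minimum at ωB97M-V/def2-TZVP//B3LYP-D3(BJ)/def2-SVP in the gas phase, came out 0.9 kcal/mol too small, which counts as a hit.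

Now I walk along each path to its saddle point. Bond orders are Wiberg bond orders in the IAO basis, at B3LYP-D3(BJ)/def2-SVP. I go back to the methylene hydrogen path. Here the optimised structure has 1.31 Å for H9-O3 and 1.32 Å for H9-C9 and 2.46 Å for C1-Se2 at the transition state of the methylene hydrogen path. H9-C9 and H9-O3 are about equally far along at the transition state of the methylene hydrogen path.

Now the other branch. The saddle point there has 1.31 Å for H4-O3 and 1.30 Å for H4-C4 and 2.57 Å for C1-Se2 at the transition state of the methyl hydrogen path. At the transition state of the methyl hydrogen path, H4-O3, H4-C4 and C1-Se2 are about equally far along. For the position along the path, the transition state is central in both paths. Set side by side, the two paths are about the same in the mean share of their change in bond order that the three forming and breaking bonds have made and the synchronicity, all at the transition state.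

What differs? I look at C1-Se2 on each branch. C1-Se2 at the transition state of the methyl hydrogen path, 2.57 Å, is longer than that bond at the transition state of the methylene hydrogen path, 2.46 Å.

Then the two product sides. The reaction energy in electronic energy between the separate, relaxed molecules of the two sides at ωB97M-V/def2-TZVP//B3LYP-D3(BJ)/def2-SVP in the gas phase on the methylene hydrogen path, 0.3 kcal/mol, is lower than that on the methyl hydrogen path, 3.2 kcal/mol.

Now I compare the barriers directly. The barrier in electronic energy above the reactant at its lowest located minimum at ωB97M-V/def2-TZVP//B3LYP-D3(BJ)/def2-SVP in the gas phase of the methyl hydrogen path lies 3.4 kcal/mol above that of the methylene hydrogen path. On the fork itself, the methylene hydrogen path is favoured over the methyl hydrogen path, of the paths computed. The level of the geometries gives its own pair of barriers: the barrier in electronic energy above the reactant at its lowest located minimum at B3LYP-D3(BJ)/def2-SVP in the gas phase on the methyl hydrogen path, 18.7 kcal/mol, is higher than that on the methylene hydrogen path, 15.0 kcal/mol.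

Does the C1-Se2 distance at the transition state go along with the barrier here?

In this pair the lower barrier in electronic energy above the reactant at its lowest located minimum at ωB97M-V/def2-TZVP//B3LYP-D3(BJ)/def2-SVP in the gas phase goes with the shorter C1-Se2 distance at the transition state.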